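`O=c1o[cH:2][cH:5][cH:8][cH:9]1.CC(=O)/[CH:4]=[CH:6]/C(F)(F)F`

Two bonds to make, C9-C4 and C2-C6, and none to break, in `O=c1o[cH:2][cH:5][cH:8][cH:9]1.CC(=O)/[CH:4]=[CH:6]/C(F)(F)F>>CC(=O)[C@H:4]1[C@@H:9]2C(=O)O[C@@H:2]([CH:5]=[CH:8]2)[C@@H:6]1C(F)(F)F`. As drawn, from left to right, this step is a Diels-Alder reaction of a 2-pyrone with an alkene.

The pyrone is a six-membered ring of one oxygen and five carbons: the ring oxygen, then C2, C5, C8, C9 and the carbonyl carbon, which is bonded to the ring oxygen. C2 is bonded to the ring oxygen, C9 to the carbonyl carbon, and each of the four labelled carbons bears one hydrogen. As drawn, the double bonds are C2-C5 and C8-C9, with C5-C8 single between them. In the alkene, C4 is double-bonded to C6, with one hydrogen on each. C4 bears an acetyl group, C6 a trifluoromethyl group, and the two groups stand trans across the double bond.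

C9 bonds to C4, and C2 bonds to C6. C5-C2, C9-C8 and C4-C6 each drop to a single bond, and C8-C5 rises to a double bond. New in the product is a six-membered carbon ring, C2, C5, C8, C9, C4, C6, which the carbonyl carbon and ring oxygen bridge across C2 and C9. C2 now bears C6 beside the ring oxygen, C9 bears C4 beside the carbonyl carbon, and C4 and C6 are saturated carbons carrying the acetyl and trifluoromethyl groups.

Measured from the separated molecules, the two barriers share one level, B3LYP-D3(BJ)/def2-SVP in the gas phase, which also gave geometries and harmonic frequencies; in this class two molecules meet at the saddle point. The energy that vibrations keep at absolute zero, the zero-point energy, differs between starting point and saddle point: that difference is added to the electronic barrier. In electronic energy the barrier is 10.8 kcal/mol, with zero-point energy 12.1 kcal/mol: this step's correction comes to +1.3 kcal/mol. Four in five of 180 counted steps of the class show a correction from +1.3 kcal/mol to +1.7 kcal/mol, median +1.5 kcal/mol; this step's correction lies at the lower end of that range. With 1.5 kcal/mol added, the electronic barrier met the barrier with zero-point energy within 0.2 kcal/mol in at least four of five counted steps; the same serves for a further step of the class. Here: 12.3 kcal/mol by the sum, 12.1 kcal/mol by the calculation: 0.2 kcal/mol apart, inside the margin.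

How often such an estimate holds was counted on some computed cases of the class; for further cases it may hold less often.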